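What exactly changes, atom by atom, when these two molecules become one ring? Let us read it from the drawing: `[CH:8]#[N+:7][CH2-:9].CC(C)C(=O)[CH:1]=[CH2:6]>>CC(C)C(=O)[C@@H:1]1[CH2:9][N:7]=[CH:8][CH2:6]1`. As drawn, from left to right, this step is a 1,3-dipolar cycloaddition of a nitrile ylide to an alkene.

Take the ylide first, `[CH:8]#[N+:7][CH2-:9]`. It is a chain of three atoms: C8 carries one hydrogen and is triple-bonded to N7, N7 carries the positive charge, and C9, joined to N7, is a methylene end with the negative charge. The other molecule, `[CH2:6]=[CH:1]C(=O)C(C)C`, has its double bond between C1 and C6. C6 is a methylene end with two hydrogens. C1 carries one hydrogen and the carbonyl group, and the carbonyl carbon bears an isopropyl group as well.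

The product, `CC(C)C(=O)[C@H:1]1[CH2:6][CH:8]=[N:7][CH2:9]1`, is a neutral five-membered ring made of C1, C9, N7, C8 and C6. Two bonds are new: C8-C6 and C9-C1. C6-C1 drops to a single bond. N7 and C8 now share a double bond, where the ylide had a triple bond, and C8 keeps its hydrogen. Of the drawn connections, none breaks outright. C1 is a stereocentre in the product, holding its hydrogen, the carbonyl group, C9 and C6.

The comparison is of electronic energies in the gas phase; each reaction energy is taken between the separate, relaxed molecules of the two sides; the two levels differ in how the energy is computed, not in the structures: the geometries are those of B3LYP-D3(BJ)/def2-SVP. This step's reaction energy is -73.3 kcal/mol at M06-2X/def2-TZVP and -76.6 kcal/mol at ωB97M-V/def2-TZVP; the shift is -3.3 kcal/mol. Over 262 counted steps of this class, the median shift is -3.8 kcal/mol, with eight of ten between -4.3 kcal/mol and -3.4 kcal/mol; this step, one of those counted, lies over that span. On a further step of the class, its reaction energy at M06-2X/def2-TZVP less 3.8 kcal/mol stands for the one at ωB97M-V/def2-TZVP, with a margin of 0.5 kcal/mol (how far that span reaches from its median); such a margin covers the move from one level to the other and says nothing of the error left at the second. For this step the rule yields -73.3 kcal/mol less 3.8 kcal/mol, that is -77.1 kcal/mol; the calculation at ωB97M-V/def2-TZVP has -76.6 kcal/mol; the two values lie 0.5 kcal/mol apart, inside the margin; a step beyond the span's end nearer the median can still lie inside the margin, which is the span's longer side.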